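The present case is drawn as `c1ccc([C:9]#[N+:5][S-:2])cc1.c1csc([C:6]#[CH:3])c1>>c1ccc(-[c:9]2[n:5][s:2][cH:3][c:6]2-c2cccs2)cc1`, and the groups on the reacting atoms can be read directly from that drawing. On the left, C9 carries a phenyl ring and is drawn with a triple bond to N5, which in turn bears S2. The formal positive charge stands on N5 and the formal negative charge on S2. In the second reactant, C6 carries a thiophene ring, attached through the ring carbon next to the ring sulfur, while C3 bears a hydrogen atom and is the terminal carbon of the triple bond. The step drawn here, read from left to right, is a 1,3-dipolar cycloaddition of a nitrile sulfide to an alkyne.

The product holds a five-membered ring with one nitrogen, one sulfur and three carbons. Its atoms run C9, N5, S2, C3, C6, and the ring closes from C6 back to C9. The first reactant thus supplies three ring atoms and the second supplies two. The phenyl ring on C9 and the thiophene ring on C6 now stand on neighbouring ring atoms, and C3 keeps its hydrogen. Two bonds form, C9-C6 and S2-C3. C9-N5 and C6-C3, drawn as triple bonds on the left, are ring bonds on the right.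

The drawing leaves open where the transition state lies, how high it stands and how far the two new bonds have changed by then. For these matters a calculation is needed. Energies are given in electronic energy at B3LYP-D3(BJ)/def2-SVP in the gas phase and a barrier is counted from the complex of the two partners, unless something else is named. Bond orders are Wiberg bond orders in the IAO basis and charges are IAO charges.

Take C9 with C6 and S2 with C3, the atom pairs of the two new bonds. 3% of the way along the stretch of the path in which the bonds change, the electronic energy at B3LYP-D3(BJ)/def2-SVP in the gas phase lies 10.6 kcal/mol above the complex of the two partners; C9-C6 measures 2.77 Å (bond order 0.04), S2-C3 measures 2.74 Å (0.11).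

Where does the transition state lie? The transition state comes at 30% of the stretch of the path in which the bonds change.

How high does it stand? The climb comes out as a barrier of 16.3 kcal/mol above the complex of the two partners, in electronic energy at B3LYP-D3(BJ)/def2-SVP in the gas phase. Beside it stands a barrier of 18.4 kcal/mol above the complex of the two partners, in electronic energy at ωB97M-V/def2-TZVP//B3LYP-D3(BJ)/def2-SVP in the gas phase.

How far have the two forming bonds changed at the transition state? The two forming bonds have made 22% of their change in bond order at the transition state, on average: by that measure (under 40% early, over 60% late) it is early; where it lies on the way, in per cent of the stretch, is another measure. The path runs in one stage.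

Beyond the transition state, attention returns to the same atom pairs, C9 with C6 and S2 with C3. 75% of the way along the stretch of the path in which the bonds change, the electronic energy at B3LYP-D3(BJ)/def2-SVP in the gas phase lies 23.4 kcal/mol below the complex of the two partners; C9-C6 measures 1.75 Å (bond order 0.90), S2-C3 measures 2.09 Å (0.94). The point at 75% of that stretch is not the path's end: its energy stands 43.5 kcal/mol above the minimum at the product end of the path. Overall the step has a -66.9 kcal/mol reaction energy between the minima at the two ends of the path, in electronic energy at B3LYP-D3(BJ)/def2-SVP in the gas phase. B3LYP-D3(BJ)/def2-SVP puts this step's reaction energy too high: on the same geometries ωB97M-V/def2-TZVP gives -76.8 kcal/mol.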